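`C1CC1[NH2+:5][BH3-:4].CC(C)[N:1]=[CH2:7]`

Two bonds have to form, H5-N1 and H4-C7, and two have to break, H5-N5 and B4-H4, in this reaction: `C1CC1[NH2+:5][BH3-:4].CC(C)[N:1]=[CH2:7]>>C1CC1[NH:5][BH2:4].CC(C)[NH:1][CH3:7]`. The step drawn here, read from left to right, is a transfer of two hydrogens from an amine borane to an imine.

Let me read the left side. I take `[BH3-:4][NH2+:5]C1CC1`. It carries a three-membered carbon ring. N5 is bonded to that ring, to B4 and to H5, and it bears a formal plus charge. B4 bears a formal minus charge and holds H4 among its hydrogens. Now `[CH2:7]=[N:1]C(C)C`. N1 is bonded to the middle carbon of an isopropyl group, and it is double-bonded to C7, a methylene end.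

I track the hydrogens. H5 leaves N5 and ends on N1. H4 leaves B4 and ends on C7. So one hydrogen travels from nitrogen to nitrogen, and the other from boron to carbon. C7-N1 drops to a single bond. The right side shows `[BH2:4][NH:5]C1CC1`, where N5 and B4 are still joined and both formal charges are gone, and `[CH3:7][NH:1]C(C)C`, where N1 holds the former H5 and C7 has become a methyl carbon holding the former H4.

Before any number I fix my terms. What follows is electronic energy at B3LYP-D3(BJ)/def2-SVP in the gas phase, with each barrier counted from the complex of the two partners, wherever nothing else is named. By bond order is meant the Wiberg bond order in the IAO basis.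

I go to the path and watch H5-N1, H4-C7, H5-N5 and B4-H4. Once 5% of the stretch of the path in which the bonds change lies behind, the electronic energy at B3LYP-D3(BJ)/def2-SVP in the gas phase has come to 10.3 kcal/mol above the complex of the two partners; H5-N1 measures 1.67 Å (bond order 0.14), H4-C7 measures 2.05 Å (0.06), H5-N5 measures 1.05 Å (0.75), B4-H4 measures 1.23 Å (0.91).

I keep moving along. Where does the transition state lie? The transition state comes at 44% of the stretch of the path in which the bonds change. How high is it? The calculation gives a barrier of 19.3 kcal/mol in electronic energy above the complex of the two partners at B3LYP-D3(BJ)/def2-SVP in the gas phase. Beside it stands a barrier of 24.6 kcal/mol in electronic energy above the complex of the two partners at ωB97M-V/def2-TZVP//B3LYP-D3(BJ)/def2-SVP in the gas phase.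

How far have the four bonds moved by then? At the transition state the four forming and breaking bonds stand, on average, at 38% of their change in bond order; under 40% counts as early and over 60% as late, so it is early; the per cent of the stretch measures something else, the place on the way. Do H5-N1 and H4-C7 change together or one after the other? Along the path H5-N1 and H4-C7 change together. And how do all four compare at the transition state? H5-N1, H4-C7, H5-N5 and B4-H4 are about equally far along at the transition state.

I now read the four bonds at that place, on H5 and on H4. Once 44% of the stretch of the path in which the bonds change lies behind, the electronic energy at B3LYP-D3(BJ)/def2-SVP in the gas phase has come to 19.3 kcal/mol above the complex of the two partners; H5-N1 measures 1.35 Å (bond order 0.40), H4-C7 measures 1.50 Å (0.35), H5-N5 measures 1.24 Å (0.50), B4-H4 measures 1.36 Å (0.58). At 44% of that stretch the path is not yet at its end: the energy there lies 40.2 kcal/mol above the minimum at the product end of the path. The whole step carries a -20.9 kcal/mol reaction energy in electronic energy between the minima at the two ends of the path at B3LYP-D3(BJ)/def2-SVP in the gas phase.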